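Start at the reactant end of the path, before any bond has started to change. Two separate molecules stand there, and the whole change as drawn is `CC(C)(C)[N:4]=[N+:7]=[N-:1].C/[CH:8]=[CH:2]/C=O>>CC(C)(C)[N:4]1[N:7]=[N:1][C@H:2](C=O)[C@H:8]1C`. As drawn, from left to right, this step is a 1,3-dipolar cycloaddition of an azide to an alkene.

The left-hand partner is tert-butyl azide, a chain of three nitrogens. The tert-butyl group sits on N4, N7 stands in the middle with the formal plus charge, and N1 stands at the free end with the formal minus charge. The right-hand partner is crotonaldehyde, an unsaturated aldehyde with a carbon-carbon double bond between C8 and C2, drawn trans. Each alkene carbon carries one hydrogen and one group: C8 holds a methyl group and C2 holds the aldehyde group. The carbon-oxygen double bond of that aldehyde group is attached through its carbon to C2, and it takes no part in the bond changes as drawn.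

Now the bonds, read off the two sides of the arrow. Two new bonds form, and each joins an end of the azide chain to an alkene carbon. N4-C8 forms, linking the nitrogen that carries the tert-butyl group to the carbon that carries the methyl group. N1-C2 forms, linking the free end of the chain to the carbon that carries the aldehyde group. C8-C2 drops to a single bond, and N4-N7 drops to a single bond as well. N7-N1 is drawn as a double bond on both sides of the arrow.

The product is one ring of five atoms, running N4, N7, N1, C2, C8 and back to N4: three nitrogens in a row and two carbons. Every group stays on the atom where it began. The tert-butyl group remains on N4, which is now bonded to N7 and C8. The methyl group remains on C8 and the aldehyde group on C2, and each of these ring carbons keeps its hydrogen. N1 and N7 carry no group. C2 and C8 are drawn as stereocentres in the product.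

Between the two ends lies the saddle point, where N4, N7, N1, C2 and C8 form a ring of five atoms and the aldehyde's carbonyl group is s-cis to the reacting carbon-carbon double bond.

At B3LYP-D3(BJ)/def2-SVP in the gas phase: electronic energies, counted from the complex of the two partners; a bond's progress is the share made of its change in Wiberg bond order between the path's two ends. The step has a barrier of 16.8 kcal/mol and a reaction energy of -14.4 kcal/mol. The saddle point has N4-C8 at 2.01 Å (bond order 0.43) and N1-C2 at 2.24 Å (bond order 0.31). There the two forming bonds have come 38% of their way on the mean; in its class, 434 steps computed alike, the median is 35% and eight of ten lie between 26% and 39%: this step lies at the upper edge of that span, within a point of its end. Halved at the median of their reaction energies, -21.0 kcal/mol, these steps show a median of 34% at the saddle points of the more downhill half and of 37% in the other half: in this class the bonds have come less far at the saddle points of the more downhill steps; this step is of the less downhill half. Over 87 classes computed alike the classes' saddle points lie at a median of 27% in the most downhill third of the classes, by their median reaction energies (-107.9 kcal/mol to -31.5 kcal/mol), of 39% in the middle third and of 51% in the third at the uphill end (-9.5 kcal/mol to +39.7 kcal/mol); this step's class, at -21.0 kcal/mol, stands in the middle third; for related steps textbooks know this direction, the more downhill the earlier the saddle point, as the Hammond postulate. A next step of this step's class has 9 points to allow for around the class's median: eight of ten or more of its steps keep within that; less far the more downhill that next step is.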